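Notes to self on what the barrier of this addition means. Start with the drawings. One partner is `[CH2:6]=[O+:2][O-:1]`: a methylene carbon C6 double-bonded to a positively charged O2, which carries the negatively charged terminal O1. The other partner is `CCO[C:4](C)=[O:8]`: its carbonyl carbon C4 bears a methyl group, an ethoxy group and the double-bonded O8. The product `CCO[C@@:4]1(C)[O:8][CH2:6][O:2][O:1]1` holds a five-membered ring with three oxygen atoms. C6-O8 forms and O1-C4 forms. C6-O2 drops to a single bond, and O8-C4 drops to a single bond.

Now the expectation from the structures alone. The forecaster reasoned that the ethoxy group feeds lone-pair density into the carbonyl group and so should make C4 a poorer target for O1. It thought that this stabilisation of the ester would have to be given up as C4 goes pyramidal. The methyl group on C4 was expected to push the barrier up further, so a real climb above the free partners was expected. For the energy of reaction, the forecaster argued that trading pi bonding for two new sigma bonds should pay well. It reasoned that the lost ester conjugation and the peroxide ring would take some of that back.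

The convention before any energy: barriers are counted from the separated molecules; unless something else is named they are given in electronic energy, in the gas phase, at ωB97M-V/def2-TZVP//B3LYP-D3(BJ)/def2-SVP. For this saddle point the calculation finds a barrier in electronic energy above the separated molecules at ωB97M-V/def2-TZVP//B3LYP-D3(BJ)/def2-SVP in the gas phase that comes to -4.9 kcal/mol. The blind forecast of 10.0 kcal/mol for the barrier in electronic energy above the separated molecules at ωB97M-V/def2-TZVP//B3LYP-D3(BJ)/def2-SVP in the gas phase came out 14.9 kcal/mol too high. The product side comes with a -46.4 kcal/mol reaction energy in electronic energy between the separate, relaxed molecules of the two sides at ωB97M-V/def2-TZVP//B3LYP-D3(BJ)/def2-SVP in the gas phase. On that quantity, the blind forecast of -32.0 kcal/mol for the reaction energy in electronic energy between the separate, relaxed molecules of the two sides at ωB97M-V/def2-TZVP//B3LYP-D3(BJ)/def2-SVP in the gas phase came out 14.4 kcal/mol too high.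

Next, the same geometries at other levels: on the geometries optimised at B3LYP-D3(BJ)/def2-SVP, the saddle point's and those of the minima on both sides, the barrier in electronic energy above the separated molecules in the gas phase comes to -6.0 kcal/mol at B3LYP-D3(BJ)/def2-SVP, -6.2 kcal/mol at PBE0-D3(BJ)/def2-SVP, -3.1 kcal/mol at PBE0-D3(BJ)/def2-TZVP and -4.9 kcal/mol at ωB97M-V/def2-TZVP. Against the geometry's own level, in electronic energy in the gas phase, the change from B3LYP-D3(BJ)/def2-SVP to PBE0-D3(BJ)/def2-SVP//B3LYP-D3(BJ)/def2-SVP moves the barrier, counted from the separated molecules, by 0.2 kcal/mol, which counts as about the same. With the other basis set, in electronic energy in the gas phase, the change from B3LYP-D3(BJ)/def2-SVP to PBE0-D3(BJ)/def2-TZVP//B3LYP-D3(BJ)/def2-SVP raises the barrier, counted from the separated molecules, by 2.9 kcal/mol. Then the medium: going from the gas phase to a conductor-like polarizable continuum model of toluene at B3LYP-D3(BJ)/def2-SVP, in electronic energy, raises the barrier, counted from the separated molecules, by 1.7 kcal/mol. Finally, going from the gas phase to a conductor-like polarizable continuum model of acetonitrile at B3LYP-D3(BJ)/def2-SVP, in electronic energy, raises the barrier, counted from the separated molecules, by 3.3 kcal/mol.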